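`[N-:4]=[N+:9]=[O:6].CO[C:3]1=[CH:2]CCCC1>>CO[C@:3]12CCCC[C@H:2]1[O:6][N:9]=[N:4]2`

`[N-:4]=[N+:9]=[O:6].CC(=O)O[C:3]1=[CH:2]CCCC1>>CC(=O)O[C@:3]12CCCC[C@H:2]1[O:6][N:9]=[N:4]2`

One class holds both reactions shown: taken from left to right as drawn, either one is a 1,3-dipolar cycloaddition of nitrous oxide to an alkene.

Both the methoxy member and the acetoxy member take the same small molecule on the left-hand side: nitrous oxide, a chain of three atoms, N4, N9 and O6, with a negative charge drawn on N4 and a positive charge drawn on N9. Its partner in each case is a six-membered carbon ring with one double bond, C2-C3. On the right-hand side each reaction has a single molecule, in which the six-membered ring shares C2 and C3 with a new five-membered ring made of C2, C3, N4, N9 and O6. Two bonds are new, O6-C2 and N4-C3. C2-C3 drops to a single bond, and O6-N9 drops to a single bond as well. The drawn charges on N4 and N9 are gone. The one group that changes is the one on C3. In the methoxy member, C3 carries an oxygen bearing a methyl group; in the acetoxy member, that oxygen bears an acetyl group. On both sides the group sits directly on C3, an atom whose bonds change. On the right-hand side, C3 holds the group's oxygen and N4 and stands next to C2.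

Which member has the lower, that is the more negative, reaction energy is said only for differences above 1.0 kcal/mol; for both members the reaction energy is taken between the separate, relaxed molecules of the two sides, right-hand side less left-hand side; the reaction energies compared are electronic ones, for the gas phase; the structures of reactants and products were optimised once, at B3LYP-D3(BJ)/def2-SVP, and both levels use them.

At B3LYP-D3(BJ)/def2-SVP, -4.8 kcal/mol is computed as the reaction energy of the methoxy member, -6.7 kcal/mol as that of the acetoxy member, so that the acetoxy member lies 1.9 kcal/mol lower.

At B3LYP-D3(BJ)/def2-TZVP the methoxy member shows a reaction energy of -1.0 kcal/mol, the acetoxy member one of -1.8 kcal/mol: a difference of 0.8 kcal/mol, too close to call.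

The acetoxy member's reaction energy less the methoxy member's equals the energy of an exchange on paper, in which the acetoxy member's reaction runs forwards and the methoxy member's backwards.

On going from B3LYP-D3(BJ)/def2-SVP to B3LYP-D3(BJ)/def2-TZVP the reaction energy of the methoxy member shifts by +3.8 kcal/mol, the one of the acetoxy member by +4.9 kcal/mol; with its sign, the difference is -1.9 kcal/mol before and -0.8 kcal/mol after the change, 1.1 kcal/mol apart.

For this class the count runs over 245 pairs, which draw on 216 reactions: by size, reaction energies shift by 3.9 kcal/mol in the median and differences change by 0.4 kcal/mol; eight in ten differences change by no more than 0.8 kcal/mol; 179 pairs can be ranked at B3LYP-D3(BJ)/def2-SVP, and at B3LYP-D3(BJ)/def2-TZVP the ranking is unchanged in 162, reversed in none and lost, as too close, in 17; this pair is one of the pairs counted for the class.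

If a further pair from the class is to be judged, carry the difference at B3LYP-D3(BJ)/def2-SVP over unchanged; eight times out of ten the difference at B3LYP-D3(BJ)/def2-TZVP lies within 0.8 kcal/mol of that; the ranking is kept in 162 of 179 ranked pairs; for a single reaction energy the median shift is 3.9 kcal/mol: at least twice a difference's 0.4 kcal/mol; what is measured is the change of level, not the error of either level.

In this pair the difference changes by 1.1 kcal/mol, outside the rule's 0.8 kcal/mol; the acetoxy member lies lower at B3LYP-D3(BJ)/def2-SVP, while at B3LYP-D3(BJ)/def2-TZVP no lower member can be named.

How often such an estimate holds was counted on some computed cases of the class; for further cases it may hold less often.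

On the same geometries the more reliable ωB97M-V/def2-TZVP gives reaction energies of -10.4 kcal/mol for the methoxy member and -11.7 kcal/mol for the acetoxy member.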